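The problem: for `C1C[CH:9]([CH:4]=[O:2])[CH2:8]1>>C1C[CH:9]=[CH:8]1.[H][H].[O+:2]#[C-:4]`, how high is the barrier above the reactant, and what is the reaction energy? The answer is wanted in the following convention. The data set of Grambow, Pattanaik and Green reports no path followed down from this saddle point; it checked that the motion of the imaginary mode fits the bonds that change. The saddle point and the energies at B97-D3/def2-mSVP are the set's: enthalpies in the gas phase, each side as the set optimised it, the molecules of a side together as one complex. Ours, at B3LYP-D3(BJ)/def2-SVP on the set's geometries, are the bond orders (Wiberg, IAO basis), the IAO charges and any energy named at that level.

Which bonds change? The reactant `[O:2]=[CH:4][CH:9]1CC[CH2:8]1` is a four-membered carbon ring with a formyl group on C9. Its neighbour in the ring, C8, carries H8. In the products H4 and H8 are bonded to each other, so H4-H8 forms. C4-H4 breaks, C8-H8 breaks and C4-C9 breaks. C9-C8 rises to a double bond, O2-C4 rises to a triple bond, and O2 and C4 are left as carbon monoxide.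

What kind of transition state is this? The reacting atoms C9, C4, H4, H8 and C8 form a ring of five atoms.

How high would one put the barrier from the structures alone? The forecaster reasoned that three sigma bonds are given up while the compensating bonds should be only partly developed at the transition state. It reasoned that an alkene inside a small ring should push the cost up. The functional and the use of enthalpy were expected to pull it down again.

How stretched should the two bonds at C4 be? The forecaster expected the formyl fragment to be substantially detached from C9. It thought that H4 should be clearly in flight but not released.

For the height, the data set has a barrier of 63.4 kcal/mol above the reactant. The blind forecast of 73.0 kcal/mol for the barrier lies 9.6 kcal/mol over the calculated value.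

What lies on the other side? The calculation gives a reaction energy of 34.8 kcal/mol. The way back has a 28.6 kcal/mol reverse barrier above the products' complex.

How far apart are the atoms at the saddle point? The optimised structure shows H4-H8 at 0.86 Å and C4-H4 at 1.74 Å and C8-H8 at 1.62 Å and C4-C9 at 2.04 Å at the transition state. On the bond between the formyl carbon and the ring, the forecast of 2.15 Å for C4-C9 is 0.11 Å longer than the calculated value and counts as a hit. For the formyl hydrogen: the forecast of 1.35 Å for C4-H4 is 0.39 Å shorter than the calculated value.

How far has each bond at C4 changed? In bond orders, C4-H4 has made 73% of its change in bond order, and C4-C9 has made 57% of its change in bond order.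

In short: a barrier of 63.4 kcal/mol above the reactant at B97-D3/def2-mSVP; a reaction energy of 34.8 kcal/mol at B97-D3/def2-mSVP.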